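`CO[C:8]1=[C:7](OC(C)C)[CH2:4][S:6](=O)(=O)[CH2:3]1>>CO[C:8]([C:7](OC(C)C)=[CH2:4])=[CH2:3].O=[S:6]=O`

`CO[C:8]1=[C:7](O[Si](C)(C)C)[CH2:4][S:6](=O)(=O)[CH2:3]1>>CO[C:8]([C:7](O[Si](C)(C)C)=[CH2:4])=[CH2:3].O=[S:6]=O`

As drawn, from left to right, either reaction is a cheletropic loss of sulfur dioxide from a 3-sulfolene to a diene.

One group separates the two structures: the isopropoxy member carries an isopropoxy group on C7, and the trimethylsiloxy member carries a trimethylsiloxy group on that same carbon. The rest of the two drawings is identical. Each starting material is a five-membered ring of one sulfur and four carbons, and the sulfur carries two oxygens. In the ring, C7 and C8 share the double bond, C8 carries a methoxy group, and the methylene carbons C3 and C4 flank S6. C3 is joined to C8, and C4 is joined to C7. In both reactions the C4-S6 and C3-S6 bonds break, and the drawing shows no new bond between atoms that were unconnected. Within the carbon chain, C4-C7 rises to a double bond, C8-C3 rises to a double bond, and C7-C8 drops to a single bond. The changed group stands on C7, an atom with no bond to sulfur. C7 is next to C4, which loses its bond to S6. The products are sulfur dioxide and an open-chain diene whose ends are the methylene carbons C3 and C4.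

The two barriers have one kind of zero: the reactant at its lowest located minimum; at 1.0 kcal/mol or less a gap counts as too close to call; electronic energy and the gas phase hold for every barrier here; the geometries come from B3LYP-D3(BJ)/def2-SVP for both levels.

For the isopropoxy member the barrier at B3LYP/def2-SVP is 18.4 kcal/mol, for the trimethylsiloxy member it is 15.1 kcal/mol; the trimethylsiloxy member's is the lower by 3.3 kcal/mol.

At B3LYP-D3(BJ)/def2-SVP the calculation gives 18.1 kcal/mol for the isopropoxy member and 15.9 kcal/mol for the trimethylsiloxy member: the two lie 2.2 kcal/mol apart, and the trimethylsiloxy member has the lower barrier.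

With the change of level the isopropoxy member's barrier moves by -0.3 kcal/mol and the trimethylsiloxy member's by +0.8 kcal/mol; the gap, the trimethylsiloxy member's barrier less the isopropoxy member's, goes from -3.3 kcal/mol to -2.2 kcal/mol: a move of 1.1 kcal/mol.

Taking the counted pairs of the class together, 397 pairs of 293 reactions, a barrier's move has a median size of 0.7 kcal/mol, a gap's move one of 0.5 kcal/mol, and eight of ten gaps move by no more than 1.1 kcal/mol; where the gap is called at B3LYP/def2-SVP, in 246 pairs, the order holds at B3LYP-D3(BJ)/def2-SVP in 192, turns in none and is too close to call in 54; this pair is one of those counted.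

As for a further pair of this class, the gap at B3LYP-D3(BJ)/def2-SVP is estimated as the gap at B3LYP/def2-SVP, plus or minus 1.1 kcal/mol in eight cases of ten; a barrier by itself moves by 0.7 kcal/mol in the median, more than a gap (0.5 kcal/mol) but less than twice as far; none of these numbers says how accurate either level is.

Here the gap moves by 1.1 kcal/mol and so lies within the 1.1 kcal/mol that eight of ten keep; the pair's order holds: the trimethylsiloxy member has the lower barrier at B3LYP/def2-SVP and at B3LYP-D3(BJ)/def2-SVP.

How often such an estimate holds was counted on some computed cases of the class; for further cases it may hold less often.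

With the geometries unchanged, a better level, ωB97M-V/def2-TZVP, gives barriers of 32.4 kcal/mol for the isopropoxy member and 30.4 kcal/mol for the trimethylsiloxy member.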